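Start at the reactant end of the path, where every bond stands as drawn in this reaction: `CC[C@@:3]1(CC(=O)OC)[CH2:8][C:9](=O)[O:1]1>>CC[C:3](CC(=O)OC)=[O:1].O=[C:9]=[CH2:8]`. What has to be known before anything else is what is actually present on the left. The reactant, `CC[C@@:3]1(CC(=O)OC)[CH2:8][C:9](=O)[O:1]1`, holds a four-membered ring. Going round it, C3 carries the ring oxygen O1 and the methylene carbon C8; C8 is joined to the carbonyl carbon C9; and C9 is bonded back to O1. C3 bears two further groups, an ethyl group and a methylene group that leads on to the methyl ester. C9 also carries a carbonyl oxygen outside the ring. On the right stand two separate molecules, `CCC(=O)CC(=O)OC` and `C=C=O`.

The step drawn here, read from left to right, is a [2+2] cycloreversion of a beta-lactone to a ketene and a carbonyl compound.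

Which bonds have to change? Setting the two sides against each other settles that much. Two ring bonds must break, C8-C3 and O1-C9. C3-O1 rises to a double bond, the ketone carbonyl. C8-C9 rises to a double bond, in the ketene. The ethyl group and the ester group stand outside this list.

The drawing settles nothing further, and a sceptic has to ask the rest. Where along the path does the transition state lie? How high does it stand? Do the two breaking bonds change together or one after the other? And where do the two products stand in energy against the reactant?

Each of these questions needs its terms fixed. By bond order is meant the Wiberg bond order in the IAO basis. Unless something else is named, an energy here is an electronic energy at B3LYP-D3(BJ)/def2-SVP in the gas phase, and a barrier is counted from the minimum at the reactant end of the path.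

The thing to look at in the molecule is the pair of ring bonds that must break, C8-C3 and O1-C9, and the energy that goes with them. 4% into the stretch of the path in which the bonds change, the electronic energy at B3LYP-D3(BJ)/def2-SVP in the gas phase stands at 16.9 kcal/mol above the minimum at the reactant end of the path; C8-C3 is 1.67 Å long (bond order 0.92), O1-C9 is 1.39 Å long (0.97).

Next comes the top of the climb, and the question of its place. The transition state lies at 57% of the stretch of the path in which the bonds change. Can that place be given a name, judged by the bonds and not by the distance along the path alone? Judged by how far the bond changes have come, the transition state is central. And is there any intermediate stop on the way? The path has a single stage.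

How high is that top, then? The calculation finds a 50.1 kcal/mol barrier in electronic energy above the minimum at the reactant end of the path at B3LYP-D3(BJ)/def2-SVP in the gas phase. Beside it stands a 54.8 kcal/mol barrier in electronic energy above the minimum at the reactant end of the path at ωB97M-V/def2-TZVP//B3LYP-D3(BJ)/def2-SVP in the gas phase.

Now the question of sequence, which has to be asked of each ring bond on its own. C8-C3 is half changed at 46% of the stretch of the path in which the bonds change, and O1-C9 is half changed at 58% of that stretch.

One check remains: what is still left of the two ring bonds at the close of the stretch, and what the energy is there. 99% into the stretch of the path in which the bonds change, the electronic energy at B3LYP-D3(BJ)/def2-SVP in the gas phase stands at 34.6 kcal/mol above the minimum at the reactant end of the path; C8-C3 is 2.71 Å long (bond order 0.02), O1-C9 is 2.17 Å long (0.10).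

The point at 99% of that stretch is not the path's end: its energy stands 13.6 kcal/mol above the minimum at the product end of the path. The step carries a 21.0 kcal/mol reaction energy in electronic energy between the minima at the two ends of the path at B3LYP-D3(BJ)/def2-SVP in the gas phase.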